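`CC(C)(C)/[CH:1]=[CH:4]/[CH2:9][SiH:8](C)C>>CC(C)(C)[C@H:1]([SiH:8](C)C)[CH:4]=[CH2:9]`

`CCC(=O)/[CH:1]=[CH:4]/[CH2:9][SiH:8](C)C>>CCC(=O)[C@@H:1]([CH:4]=[CH2:9])[SiH:8](C)C`

The pair shown is made of two reactions of a single class: from left to right as drawn, a 1,3-silyl shift of an allylsilane each time.

What differs between the two is one group, the substituent on C1: tert-butyl in the tert-butyl member, propanoyl in the propanoyl member. Left-hand side, either member: an allylsilane in which a dimethylsilyl group, its silicon labelled Si8, stands on the methylene carbon C9; C9 is joined to C4, and C4-C1 is the trans double bond, with C1 carrying the varied group and one hydrogen. Right-hand side: an isomer of that molecule, with Si8 on C1 and a terminal vinyl group, made up of C4 and C9, also on C1. C1 is a stereocentre there, drawn as one configuration. Bond changes, for both members: Si8-C1 forms, Si8-C9 breaks, C9-C4 rises to a double bond, C4-C1 drops to a single bond. The varied group stands directly on C1, an atom whose bonds change, on both sides of each reaction: the tert-butyl member has it attached through the quaternary carbon, the propanoyl member through the carbonyl carbon, which bears the oxygen and the ethyl end.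

Gas phase and electronic energy are common to the four reaction energies; either member's reaction energy is a difference between the reactant and the product, each at its lowest located minimum: right-hand side less left-hand side; a difference of 1.0 kcal/mol or less is too close to call; above that, the lower reaction energy is the more negative or less positive one; reactants and products keep the structures optimised at B3LYP-D3(BJ)/def2-SVP, at whichever level their energy is computed.

At M06-2X/def2-TZVP the tert-butyl member shows a reaction energy of 4.1 kcal/mol, the propanoyl member one of 1.4 kcal/mol; the propanoyl member's reaction energy is the lower of the two, by 2.7 kcal/mol.

The tert-butyl member has a reaction energy of 4.0 kcal/mol at ωB97M-V/def2-TZVP, the propanoyl member one of 1.4 kcal/mol; the propanoyl member's reaction energy is the lower of the two, by 2.6 kcal/mol.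

Run the propanoyl member's reaction forwards and the tert-butyl member's backwards, on paper: the energy of that exchange is the propanoyl member's reaction energy less the tert-butyl member's.

The shifts from M06-2X/def2-TZVP to ωB97M-V/def2-TZVP are -0.1 kcal/mol (the tert-butyl member) and 0.0 kcal/mol (the propanoyl member): the difference goes from -2.7 kcal/mol to -2.6 kcal/mol, a change of 0.1 kcal/mol.

For 245 pairs from 186 reactions of the class, a reaction energy shifts by 0.5 kcal/mol in the median, a difference by 0.2 kcal/mol (sizes only); eight in ten differences change by 0.6 kcal/mol at most; a lower member is named at M06-2X/def2-TZVP in 123 pairs; at ωB97M-V/def2-TZVP that member stays lower in 99, gives way in none, and the call is too close in 24; this pair was itself counted.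

On a further pair from this class, carry the difference at M06-2X/def2-TZVP over unchanged; eight times out of ten the difference at ωB97M-V/def2-TZVP lies within 0.6 kcal/mol of that; the lower member stays the lower in 99 of 123 pairs that can be ranked; the 0.2 kcal/mol of a difference compares with 0.5 kcal/mol for a reaction energy on its own: at least double; whether either level is right in itself, these counts do not say.

For this pair the rule is off by 0.1 kcal/mol, a miss within the 0.6 kcal/mol that covers eight pairs in ten; the ranking is the same both times: the propanoyl member lies lower at M06-2X/def2-TZVP and at ωB97M-V/def2-TZVP.

How often such an estimate holds was counted on some computed cases of the class; for further cases it may hold less often.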